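What sits on the reacting atoms, before any energy is asked for? The step as drawn is `FC(F)c1ccc([C:9]#[N+:5][S-:7])cc1.N#C[C:4]#[C:3]C#N>>N#C[c:4]1[c:9](-c2ccc(C(F)F)cc2)[n:5][s:7][c:3]1C#N`. On the left, C9 carries a benzene ring, and that ring has a difluoromethyl group at the position opposite C9. C9 is joined to N5, which bears a formal positive charge, and N5 is joined to S7, which bears a formal negative charge. The partner is a short chain: C3 and C4 are the two alkyne carbons, and each carries a cyano group. Both alkyne carbons carry the same group, so the two ways of joining the partners give one product. Two bonds must form: C9-C4 and S7-C3. The product is a ring of five atoms, with the benzene ring and both cyano groups still attached. The step drawn here, read from left to right, is a 1,3-dipolar cycloaddition of a nitrile sulfide to an alkyne.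

The drawing says what is bonded to what, and a sceptic will take nothing further from it. The saddle point and the minima on both sides were optimised at B3LYP-D3(BJ)/def2-SVP, and each of the other levels is a single point on those geometries. How high is the barrier at the level of the geometry? What do the other levels give on the same structures, and by how much do their numbers differ?

Barriers are counted from the separated molecules; unless something else is named they are given in electronic energy, in the gas phase, at B3LYP-D3(BJ)/def2-SVP. The calculation arrives at a barrier in electronic energy above the separated molecules at B3LYP-D3(BJ)/def2-SVP in the gas phase that comes to 1.8 kcal/mol. That leaves a second question of reference: what does the climb look like from the complex of the two partners? For that minimum the computed structures yield a barrier in electronic energy above the complex of the two partners at B3LYP-D3(BJ)/def2-SVP in the gas phase that comes to 9.6 kcal/mol. Counted from the complex of the two partners the barrier in electronic energy at B3LYP-D3(BJ)/def2-SVP in the gas phase is 7.8 kcal/mol higher than counted from the separated molecules. The depth of the complex is no sharp number here: in a double-zeta basis close partners borrow each other's basis functions, and that lowers both the complex and the transition state by a few kcal/mol against the separated molecules.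

Now keep the structures and the basis set, and change the functional: what stands at PBE0-D3(BJ)/def2-SVP? This single point returns a barrier in electronic energy above the separated molecules at PBE0-D3(BJ)/def2-SVP//B3LYP-D3(BJ)/def2-SVP in the gas phase that comes to 0.6 kcal/mol. Its companion is a barrier in electronic energy above the complex of the two partners at PBE0-D3(BJ)/def2-SVP//B3LYP-D3(BJ)/def2-SVP in the gas phase that comes to 7.7 kcal/mol.

Then the basis set changes as well: what stands at PBE0-D3(BJ)/def2-TZVP? Here the calculation has a barrier in electronic energy above the separated molecules at PBE0-D3(BJ)/def2-TZVP//B3LYP-D3(BJ)/def2-SVP in the gas phase that comes to 1.3 kcal/mol. Beside it stands a barrier in electronic energy above the complex of the two partners at PBE0-D3(BJ)/def2-TZVP//B3LYP-D3(BJ)/def2-SVP in the gas phase that comes to 6.9 kcal/mol.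

The two ends of the step deserve the same scrutiny. How much energy separates the two sides as drawn? The geometry's own level gives a reaction energy of -76.7 kcal/mol in electronic energy between the separate, relaxed molecules of the two sides at B3LYP-D3(BJ)/def2-SVP in the gas phase. The first single point gives a reaction energy of -87.6 kcal/mol in electronic energy between the separate, relaxed molecules of the two sides at PBE0-D3(BJ)/def2-SVP//B3LYP-D3(BJ)/def2-SVP in the gas phase. The second gives a reaction energy of -88.4 kcal/mol in electronic energy between the separate, relaxed molecules of the two sides at PBE0-D3(BJ)/def2-TZVP//B3LYP-D3(BJ)/def2-SVP in the gas phase.

One question on the barrier remains open: by how much does each single point stand off from the geometry's own level? Taking the levels in the same order, set against B3LYP-D3(BJ)/def2-SVP, PBE0-D3(BJ)/def2-SVP//B3LYP-D3(BJ)/def2-SVP lowers the barrier, counted from the separated molecules, by 1.1 kcal/mol, both in electronic energy in the gas phase. For the remaining level, set against B3LYP-D3(BJ)/def2-SVP, PBE0-D3(BJ)/def2-TZVP//B3LYP-D3(BJ)/def2-SVP moves the barrier, counted from the separated molecules, by 0.5 kcal/mol, which counts as about the same, both in electronic energy in the gas phase.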